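Any synthetic chemist starts by looking at what hangs on each atom that has to react. The reaction as drawn is `Clc1ccc([CH:7]=[N+:3]=[N-:6])cc1.N#CC[C:1]#[CH:5]>>N#CC[C:1]1=[CH:5][C@H:7](c2ccc(Cl)cc2)[N:3]=[N:6]1`.

On the diazo side, C7 carries one hydrogen and a chlorophenyl ring, with the chlorine opposite the point of attachment. C7 is joined to N3, the middle nitrogen, and N6 is the end nitrogen, with N3 as its one neighbour. On the alkyne side, C5 is the end carbon and carries one hydrogen. C1 is the inner alkyne carbon and carries a methylene group, which in turn holds the cyano group.

Two bonds form, C7-C5 and N6-C1. C7-N3 drops to a single bond, and C5-C1 goes from the triple bond of the alkyne to a double bond in the new ring. The product as drawn has a ring of five atoms, three carbons and two nitrogens. The drawing shows no hydrogen moving: each stays on its carbon. The chlorophenyl ring and the cyano group pass through the drawing unchanged, and both end up as side groups on the new ring.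

The step drawn here, read from left to right, is a 1,3-dipolar cycloaddition of a diazo compound to an alkyne.

From here on the structures alone run out, and the calculation takes over. Unless something else is named, an energy here is an electronic energy at B3LYP-D3(BJ)/def2-SVP in the gas phase, and a barrier is counted from the complex of the two partners. By bond order is meant the Wiberg bond order in the IAO basis, by charge the IAO charge. Along the path the bonds change in one stage.

With C7-C5 and N6-C1 as the bonds to watch, where along the stretch does the transition state lie? 32% of the stretch of the path in which the bonds change lies before the transition state. The two forming bonds have made 26% of their change in bond order at the transition state, on average: by that measure (under 40% early, over 60% late) it is early; where it lies on the way, in per cent of the stretch, is another measure.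

How high is that transition state? The climb comes out as a 16.7 kcal/mol barrier at B3LYP-D3(BJ)/def2-SVP in the gas phase, in electronic energy, above the complex of the two partners, and beside it stands an 18.3 kcal/mol barrier at ωB97M-V/def2-TZVP//B3LYP-D3(BJ)/def2-SVP in the gas phase, in electronic energy, above the complex of the two partners.

Now take the two pairs of atoms that close the ring, C7 with C5 and N6 with C1. At 48% of the stretch of the path in which the bonds change the electronic energy at B3LYP-D3(BJ)/def2-SVP in the gas phase is 12.0 kcal/mol above the complex of the two partners, with C7-C5 at 2.03 Å (bond order 0.55), N6-C1 at 2.14 Å (0.46).

Stay with C7 and N6 and their new partners. At 97% of that stretch the energy is -34.4 kcal/mol, with C7-C5 at 1.55 Å (bond order 0.98), N6-C1 at 1.57 Å (0.97).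

At 97% of that stretch the path is not yet at its end: the energy there lies 12.1 kcal/mol above the minimum at the product end of the path. Across the step, the calculation gives a reaction energy of -46.5 kcal/mol at B3LYP-D3(BJ)/def2-SVP in the gas phase, in electronic energy, between the minima at the two ends of the path.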